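`C[Si:3](C)(C)[C:1](CC#N)=[O:2]`

Which groups sit at the reacting atoms? Three methyl groups stand on Si3, and Si3 is bonded directly to the carbonyl carbon C1. Besides Si3 and its double bond to O2, C1 carries a methylene carbon that bears a cyano group. The reaction as drawn is `C[Si:3](C)(C)[C:1](CC#N)=[O:2]>>C[Si:3](C)(C)[O:2][C:1]CC#N`.

The step drawn here, read from left to right, is a 1,2-shift of silicon from carbon to oxygen in an acylsilane.

What is each molecule? On the left stands one neutral acylsilane, `C[Si](C)(C)C(=O)CC#N`, with its silicon on carbon. On the right stands one neutral molecule of the same atoms, `C[Si](C)(C)O[C]CC#N`, with its silicon on oxygen.

Which bonds are new, and which are gone? Si3-O2 is the new bond on the product side. Si3-C1 breaks. C1-O2 drops to a single bond, and O2 now links C1 to Si3.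

What is left at C1 on the product side? C1 is drawn with two bonds, no hydrogen and no formal charge: it is a carbene carbon.

The class is one in which one molecule becomes another; the level is B3LYP-D3(BJ)/def2-SVP in the gas phase, for geometries and harmonic frequencies too; for both reaction energies the reactant side's energy is taken off the product side's: a difference between the reactant and the product, each at its lowest located minimum.

In electronic energy the reaction energy is 30.9 kcal/mol, with zero-point energy 29.8 kcal/mol: this step's correction comes to -1.1 kcal/mol.

The correction is a change in zero-point energy, the energy that every vibration keeps even at absolute zero: as many molecules leave as entered, and what changes is how stiff the vibrations are.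

For the 14,077 computed steps of whatever class in which one molecule becomes another, the largest with 26 non-hydrogen atoms, the median correction is 0.0 kcal/mol, four in five from -0.9 kcal/mol to +1.8 kcal/mol; for any such step of a class not counted here the electronic reaction energy stands as the estimate; margin 1.8 kcal/mol.

For the 105 steps counted in this class alone the correction has a median of -0.7 kcal/mol and spans -0.9 kcal/mol to -0.3 kcal/mol in four cases of five; the step told here stands under that range.

The class's rule gives a further step's reaction energy with zero-point energy as its electronic reaction energy less 0.7 kcal/mol, give or take 0.4 kcal/mol, as far as that range reaches from the median; neither margin says how accurate a reaction energy is at this level: each measures the spread of the correction.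

Worked on this step, the rule by the count of molecules keeps 30.9 kcal/mol; computed: 29.8 kcal/mol; 1.1 kcal/mol apart, inside the count's margin of 1.8 kcal/mol.

The class's rule yields 30.9 kcal/mol less 0.7 kcal/mol, that is 30.2 kcal/mol, and leaves 0.4 kcal/mol to the computed 29.8 kcal/mol: inside the class's margin of 0.4 kcal/mol; the nearer estimate is the class's; since the class's margin is the longer side of the class's range, a step beyond the end nearer the median can still lie inside that margin.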